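`N[C:4](=O)[O:7]O.C/[CH:6]=[CH:1]/C`

Four atoms carry the whole change in this step: C6, C1, O7 and C4, which form a four-membered ring of reacting atoms at the saddle point. The reactants are the peroxy compound `N[C:4](=O)[O:7]O` and the alkene `C/[CH:6]=[CH:1]/C`. In the peroxy compound the carbonyl carbon C4 is bonded to O7, and O7 bears the hydroxyl oxygen. In the alkene C6 and C1 are joined by a double bond, each carrying a methyl group.

The product `C[C@H:6]([C:4](N)=O)[C@H:1](C)[O:7]O` shows what has to happen. C6-C4 forms, so the amide carbon ends up on one alkene carbon. C1-O7 forms, placing the hydroperoxy group on the neighbouring carbon. C4-O7 breaks, and C1-C6 drops to a single bond. The alkene is thus inserted between C4 and O7.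

A review of this case has to be precise about what the calculations cover. The saddle point and the minima on both sides were optimised at B3LYP-D3(BJ)/def2-SVP; the two remaining levels are single points on those structures. As to convention, barriers are counted from the separated molecules; unless something else is named they are given in electronic energy, in the gas phase, at B3LYP-D3(BJ)/def2-SVP.

How far does the barrier of this one step depend on the level chosen? Which way does each shift go, and by how much?

For the shifts, going from B3LYP-D3(BJ)/def2-SVP to M06-2X/def2-TZVP//B3LYP-D3(BJ)/def2-SVP, in electronic energy in the gas phase, raises the barrier, counted from the separated molecules, by 7.8 kcal/mol. For the third level, going from B3LYP-D3(BJ)/def2-SVP to ωB97M-V/def2-TZVP//B3LYP-D3(BJ)/def2-SVP, in electronic energy in the gas phase, raises the barrier, counted from the separated molecules, by 5.2 kcal/mol.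

As for the barriers themselves, in the same order of levels, the barrier in electronic energy above the separated molecules in the gas phase, always with the saddle point and the minima on both sides as optimised at B3LYP-D3(BJ)/def2-SVP, comes to 49.4 kcal/mol at B3LYP-D3(BJ)/def2-SVP, 57.2 kcal/mol at M06-2X/def2-TZVP and 54.7 kcal/mol at ωB97M-V/def2-TZVP.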